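At the reactant end of the path, the step stands as drawn: `CCO[C:9]1=[CH:3][CH:1]=[CH:6][C@@H:8]1[SiH:2](C)C>>CCO[C@@:9]1([SiH:2](C)C)[CH:3]=[CH:1][CH:6]=[CH:8]1`.

As drawn, from left to right, this step is a [1,5]-sigmatropic shift of a silyl group around a cyclopentadiene ring.

The ring of the reactant has five carbon atoms. Read round it from C9, which bears the ethoxy group, the atoms are C3, C1, C6 and C8, and C8 is bonded to C9. C8 holds a hydrogen and the dimethylsilyl group, whose silicon, Si2, also holds a hydrogen. Double bonds are drawn from C9 to C3 and from C1 to C6. On the right of the arrow Si2 stands on C9, which still bears the ethoxy group, and C8 keeps its hydrogen. Double bonds there join C3 to C1 and C6 to C8.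

Comparing the two sides, Si2-C9 forms and Si2-C8 breaks. Within the ring, C8-C6 rises to a double bond and C3-C1 rises to a double bond, while C9-C3 drops to a single bond and C1-C6 drops to a single bond. The bonds at Si2 are the ones to watch along the path.

What follows is electronic energy at B3LYP-D3(BJ)/def2-SVP in the gas phase wherever nothing else is named, with each barrier counted from the minimum at the reactant end of the path. The bond orders are of Wiberg's kind, in the IAO basis.

Take Si2 and its two ring carbons, C8 and C9. At 1% of the stretch of the path in which the bonds change the electronic energy at B3LYP-D3(BJ)/def2-SVP in the gas phase is 6.5 kcal/mol above the minimum at the reactant end of the path, with Si2-C9 at 2.60 Å (bond order 0.06), Si2-C8 at 1.96 Å (0.74).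

Where does the transition state lie? The transition state comes at 64% of the stretch of the path in which the bonds change. And how far have the bond changes come there? Judged by how far the bond changes have come, the transition state is central. How high is that saddle point? The calculation finds a 20.1 kcal/mol barrier in electronic energy above the minimum at the reactant end of the path at B3LYP-D3(BJ)/def2-SVP in the gas phase. Beside it stands an 18.5 kcal/mol barrier in electronic energy above the minimum at the reactant end of the path at ωB97M-V/def2-TZVP//B3LYP-D3(BJ)/def2-SVP in the gas phase.

Does the climb break into separate stages? The path has a single stage.

Do Si2-C9 and Si2-C8 change together or one after the other? Si2-C9 is half changed at 60% of the stretch of the path in which the bonds change, and Si2-C8 is half changed at 58% of that stretch. Si2-C8 and Si2-C9 are about equally far along at the transition state.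

Back to Si2 and its two ring carbons, C9 and C8. At 76% of the stretch of the path in which the bonds change the electronic energy at B3LYP-D3(BJ)/def2-SVP in the gas phase is 18.9 kcal/mol above the minimum at the reactant end of the path, with Si2-C9 at 2.08 Å (bond order 0.55), Si2-C8 at 2.38 Å (0.20).

At 76% of that stretch the path is not yet at its end: the energy there lies 5.0 kcal/mol above the minimum at the product end of the path. The calculation gives a reaction energy of 13.9 kcal/mol in electronic energy between the minima at the two ends of the path at B3LYP-D3(BJ)/def2-SVP in the gas phase.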